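Begin with the ring of atoms in which the bonds change, and keep the reaction in front of you as you trace it: `C[N-:7][N+:1]#[C:2]C(F)(F)F.C[C:4]#[C:8]CO>>C[n:7]1[n:1][c:2](C(F)(F)F)[c:8](CO)[c:4]1C`. The step drawn here, read from left to right, is a 1,3-dipolar cycloaddition of a nitrile imine to an alkyne. At the saddle point the reacting atoms form a ring of five, and you can walk round it in order: N7, N1, C2, C8, C4, and back to N7.

Who brings which atoms? The nitrile imine brings a chain of three: N7, N1 and C2. N7 carries a methyl group and the formal negative charge. N1 carries the formal positive charge and has no substituent. C2 carries the trifluoromethyl group. N1-N7 is drawn as a single bond, and C2-N1 is drawn as a triple bond.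

The alkyne brings the other two atoms, C4 and C8, joined by the triple bond C8-C4. Its two ends are different: C4 carries a methyl group, while C8 carries a hydroxymethyl group, whose hydroxyl stays outside the reacting atoms.

Which bonds are new? Two bonds form, one at each end of the chain. C2-C8 forms between the carbon bearing the trifluoromethyl group and the carbon bearing the hydroxymethyl group. N7-C4 forms between the nitrogen bearing the methyl group and the carbon bearing the other methyl group.

And what do you get? The product is a neutral ring of two nitrogens and three carbons, drawn with no formal charges. Its two nitrogens are adjacent, and each of its carbons keeps the group it came with.

Both barriers count from the separated molecules, at B3LYP-D3(BJ)/def2-SVP, with geometries and harmonic frequencies of that level, as ideal gases at 298.15 K and 1 atm each; in this class two molecules meet at the saddle point. Added here are the changes in zero-point energy and thermal enthalpy and the entropy term, which is minus the temperature times the change in entropy. A correction of +15.5 kcal/mol leads from 3.7 kcal/mol in electronic energy to 19.2 kcal/mol in free energy. By itself the entropy term is +15.1 kcal/mol: two molecules that moved freely are one unit at the saddle point, and that motion is now vibration. In the 108 reactions counted for this class the median correction is +12.3 kcal/mol, four in five from +11.3 kcal/mol to +13.9 kcal/mol; here it lies over that range. Among these reactions a correction of +12.3 kcal/mol brought the electronic barrier to the one in free energy, within a margin of 1.6 kcal/mol, in at least four cases in five. For this reaction the sum is 16.0 kcal/mol, the computed barrier 19.2 kcal/mol: a gap of 3.2 kcal/mol, outside the margin.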